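`Cn1c(=O)c2[nH]cc[c:8]2[c:4](-[c:5]2[cH:1]c(S(C)(=O)=O)cc[c:2]2[NH:3]CC2CC2)[cH:7]1`
`Cn1c2c(=O)[nH]cc[c:14]2[c:10](-[c:9]2[cH:11]c(CS(C)(=O)=O)cc[c:13]2[NH:15]CC2CC2)[cH:12]1`

The part that moves is the single bond joining a benzene ring to a fused pair of rings: C5-C4 in `Cn1c(=O)c2[nH]cc[c:8]2[c:4](-[c:5]2[cH:1]c(S(C)(=O)=O)cc[c:2]2[NH:3]CC2CC2)[cH:7]1`, case A, and C9-C10 in `Cn1c2c(=O)[nH]cc[c:14]2[c:10](-[c:9]2[cH:11]c(CS(C)(=O)=O)cc[c:13]2[NH:15]CC2CC2)[cH:12]1`, case B. In each the step is the passage of two linked aromatic rings through one plane. In both molecules the benzene ring carries a cyclopropylmethylamino group, and the fused partner joins a five-membered ring to a six-membered ring bearing a carbonyl group. The source of energies and structures is OrbMol v2, a neural network potential. A reading of the drawings starts with the atoms that flank each axis.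

Of the four atoms beside the axis of case A, C1 bears a hydrogen, C2 bears a nitrogen substituent, C7 bears a hydrogen and C8 belongs to a fused ring. Of the four atoms beside the axis of case B, C11 bears a hydrogen, C13 bears a nitrogen substituent, C12 bears a hydrogen and C14 belongs to a fused ring. These two sets of neighbours are alike, atom for atom. The difference at the moving part lies in the ring that holds the axis: C4 belongs to the six-membered pyridone ring, with a methyl group on its nitrogen, whereas C10 belongs to the five-membered pyrrole ring, again with a methyl group on its nitrogen. In each molecule, the hydrogen-bearing neighbour C7 or C12 is bonded to that methylated nitrogen. The molecules differ in more than the groups beside the axis. Case A has a methylsulfonyl group on the benzene ring, para to the amino nitrogen, and case B has a methylsulfonylmethyl group at the corresponding carbon. The pyrrole nitrogen of case A bears a hydrogen, and in case B that hydrogen sits on the pyridone nitrogen.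

With the neighbours assigned, the passage can be followed for each molecule in turn. At the transition state C2 of case A faces C7 and C1 faces C8. The twist of one ring against the other of case A reads 10° at the transition state, against about 55° before the turn and about 65° after the turn. Where C2 of case A passes C7, H3···H7 closes to 1.77 Å at the transition state. The same sequence of readings follows for the second molecule. In the flat form of case B C13 lines up with C12, and C11 with C14. The twist of one ring against the other of case B goes from about 45° before the turn to 1° at the saddle and to about 50° after the turn. At the transition state, where C13 of case B meets C12, H15···H12 is down to 1.88 Å.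

The potential was built to copy ωB97M-V/def2-TZVPD. The energies below belong to these same structures. Values are gas-phase electronic energy, measured from the starting minimum. The turn takes a climb of 12.9 kcal/mol to the saddle point for case A, and its counterpart reaches a saddle point 7.3 kcal/mol above the start for case B. A single starting conformer stands behind each barrier. End minus start of case A is 0.1 kcal/mol, too little to call one the lower. The end of case B lies 1.3 kcal/mol above the start. Each molecule has one located transition state here, and others may exist. Comparing the two climbs then needs the pair of saddle points, each counted from its own starting minimum. Case B passes over a barrier 5.6 kcal/mol lower than that of case A.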